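`C/[CH:5]=[CH:8]/[CH:4]=[CH:1]/Cl.Fc1cc(F)cc(C[CH:6]=[O:9])c1`

Start with the ring of six reacting atoms, C5, C8, C4, C1, O9 and C6, and read it off the reaction as drawn: `C/[CH:5]=[CH:8]/[CH:4]=[CH:1]/Cl.Fc1cc(F)cc(C[CH:6]=[O:9])c1>>C[C@H:5]1[CH:8]=[CH:4][C@@H:1](Cl)[O:9][C@@H:6]1Cc1cc(F)cc(F)c1`. Can you see what must change? Two bonds form, C5-C6 and C1-O9. In the same step C6-O9 drops to a single bond, C5-C8 and C4-C1 drop to single bonds, and C8-C4 rises to a double bond. As drawn, from left to right, this step is a hetero-Diels-Alder reaction of a diene with a heterodienophile. The transition state of this step is exo.

Now for today's question. How high is the barrier of this step? One saddle point can be quoted with several numbers, all of them correct. Which kind of energy do you mean when you say "the barrier", and from which zero do you count it?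

Let us fix our terms before any number: unless something else is named, an energy here is an electronic energy at ωB97M-V/def2-TZVP on geometries from B3LYP-D3(BJ)/def2-SVP in the gas phase and a barrier is counted from the separated molecules. Our starting number is a barrier of 23.7 kcal/mol at ωB97M-V/def2-TZVP//B3LYP-D3(BJ)/def2-SVP in the gas phase, in electronic energy, above the separated molecules.

Now bring in the vibrations, one kind of energy at a time. Next on the ladder is a barrier of 26.0 kcal/mol at ωB97M-V/def2-TZVP//B3LYP-D3(BJ)/def2-SVP in the gas phase, in electronic energy with zero-point energy, above the separated molecules.

And enthalpy? The enthalpy of activation is the heat that must go in at constant pressure to carry the starting molecules to the saddle point. For this step the calculation has a barrier of 25.0 kcal/mol at ωB97M-V/def2-TZVP//B3LYP-D3(BJ)/def2-SVP in the gas phase, in enthalpy, above the separated molecules.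

What about free energy? Here the calculation reaches a barrier of 40.3 kcal/mol at ωB97M-V/def2-TZVP//B3LYP-D3(BJ)/def2-SVP in the gas phase, in free energy (harmonic, 1 atm), above the separated molecules. Does the treatment of the low modes matter? With that treatment changed, the step has a barrier of 41.2 kcal/mol at ωB97M-V/def2-TZVP//B3LYP-D3(BJ)/def2-SVP in the gas phase, in free energy (low modes after Grimme, 1 atm), above the separated molecules. And the standard state? Moving to the other one, we get a barrier of 38.4 kcal/mol at ωB97M-V/def2-TZVP//B3LYP-D3(BJ)/def2-SVP in the gas phase, in free energy (harmonic, 1 M), above the separated molecules. With both changes in place, the figure is a barrier of 39.3 kcal/mol at ωB97M-V/def2-TZVP//B3LYP-D3(BJ)/def2-SVP in the gas phase, in free energy (low modes after Grimme, 1 M), above the separated molecules.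

From where is the barrier counted? So far, from the separated molecules. The two partners also form a complex, a minimum at the reactant end of the path. How far apart do the two zeros lie? Counted from the complex of the two partners the barrier in electronic energy at B3LYP-D3(BJ)/def2-SVP in the gas phase is 6.9 kcal/mol higher than counted from the separated molecules. The depth of the complex is no sharp number here: in a double-zeta basis close partners borrow each other's basis functions, and that lowers both the complex and the transition state by a few kcal/mol against the separated molecules. Now take that complex as your zero. Counted from it, the step has a barrier of 28.3 kcal/mol at ωB97M-V/def2-TZVP//B3LYP-D3(BJ)/def2-SVP in the gas phase, in electronic energy, above the complex of the two partners. Keep the same zero and turn to free energy, and you find a barrier of 33.4 kcal/mol at ωB97M-V/def2-TZVP//B3LYP-D3(BJ)/def2-SVP in the gas phase, in free energy (harmonic, 1 atm), above the complex of the two partners.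

Where does the step lead? It closes the six-membered ring of the product. The step has a reaction energy of -25.3 kcal/mol at B3LYP-D3(BJ)/def2-SVP in the gas phase, in electronic energy, between the minima at the two ends of the path. It also has a reaction energy of -28.4 kcal/mol at ωB97M-V/def2-TZVP//B3LYP-D3(BJ)/def2-SVP in the gas phase, in electronic energy, between the minima at the two ends of the path.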